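How high is the barrier for `c1cc(cc(c1Cl)C(F)(F)F)-n1[n:5]nc2n(nc(C)c2C(=O)OCC)c1=O.[CH3:7][Br:8]>>c1c(ccc(c1C(F)(F)F)Cl)-n1[n+:5](nc2c(c(nn2c1=O)C)C(OCC)=O)[CH3:7].[Br-:8]`, and how long are the two changing bonds at the transition state?

The forecaster thought that a neutral ring nitrogen, N5, would attack the methyl carbon C7 from the back while bromide left. The forecaster reasoned that two neutral partners would become a cation and an anion, so the step should be costly. It judged N5 to be a poor nucleophile in a strongly electron-poor fused system. The forecaster thought that the ring carbonyl and the ester group would pull electron density away, and that the aryl ring bearing chlorine and the trifluoromethyl group would do the same. It reasoned that the large conjugated framework could spread the positive charge, but that this would help only a little. From this one would expect a barrier clearly above that of simple amines or pyridine with bromomethane. The forecaster reasoned that a weak nucleophile would push the transition state toward the ionic side, so the C7-Br8 bond should be clearly stretched against its length at rest. The forming N5-C7 bond should be long compared with a finished bond, and it should be fairly advanced for such a displacement.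

Now let us look at the drawing itself. What happens here is an SN2 attack on an alkyl halide by the ring nitrogen of a pyridine-type ring. The substrate has a six-membered ring fused to a five-membered ring, and the aryl group stands on a nitrogen of the six-membered ring. In the drawn products N5 bears a positive charge and the methyl group, and bromide stands apart as an anion. The bond N5-C7 forms and the bond C7-Br8 breaks, so C7 is the atom to watch.

We can take the results one at a time. The origin of the coordinates and energies is a neural network potential named OrbMol v2. Numbers mean gas-phase electronic energy, measured from the separated molecules, if nothing else is said. How high is the climb, then? The computation finds a 41.9 kcal/mol barrier. The blind forecast of 36.0 kcal/mol for the barrier came out 5.9 kcal/mol too low. The barrier is that of one initial conformer.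

Next, the geometry. GFN2-xTB yielded both the charges and the Wiberg bond orders. Take the new bond. The optimised structure shows an N5-C7 separation of 1.74 Å at the transition state, and the product has an N5-C7 distance of 1.47 Å at the product end. The blind forecast of 1.90 Å for N5-C7 at the saddle lay 0.16 Å too long. The same saddle point carries an N5-C7 bond order of 0.67. Around the methyl carbon it shows N5-C7-Br8 at 175° at the transition state.

That leaves the bond to bromine. Its strength at the saddle point appears as a C7-Br8 bond order of 0.22 in the transition structure. The reactant has C7-Br8 measuring 1.94 Å at the start of the path, and the saddle point has C7-Br8 measuring 2.64 Å in the transition state. The forecast of 2.60 Å for C7-Br8 was 0.04 Å too short. The potential approximates ωB97M-V/def2-TZVPD.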